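On seeing `O[NH:6][CH:2]=[CH2:3]` drawn beside `O[N@H+:6]1[CH2:3][CH-:2]1`, the forecaster thought of a nitrogen lone pair reaching across to the terminal carbon of its own double bond. As drawn, N6-C3 forms and a ring of three atoms results, with a positive formal charge on nitrogen and a negative one on the neighbouring ring carbon. The forecaster reasoned that the lone pair would have to give up its conjugation with the alkene. It reasoned that the terminal carbon should repel a nucleophile, since that conjugation would feed electron density to it. The forecaster argued that the small ring would be costly and that separated charges would find no support from surroundings in the gas phase. The forecaster judged that the hydroxyl group on nitrogen should weaken the attack further. From all this it expected a very unfavourable step with a very high barrier. The forecaster inferred that the saddle point would therefore lie close to the ring, with the new bond expected to be only somewhat stretched beyond its final length.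

What has to be known before any of this can be weighed? To start with, how the path is built: in the calculation the path has a single stage, and the saddle point carries a single imaginary frequency of 833i cm-1. Next, how close have nitrogen and carbon come at that point? The optimised structure has N6-C3 at 1.75 Å at the transition state, against N6-C3 at 1.48 Å at the product end of the path. On this distance, the blind forecast of 1.90 Å for N6-C3 at the transition state was 0.15 Å too long, which counts as a hit.

A distance alone does not say how much of a bond is there, and a convention is needed for that: bond orders are Wiberg bond orders in the IAO basis and charges are IAO charges, at B3LYP-D3(BJ)/def2-SVP. The saddle point shows a bond order of 0.65 for N6-C3 at the transition state and a bond order of 1.25 for C2-C3. Put as a share of the way, N6-C3 stands at 66% of its change in bond order. Where, then, does the saddle point sit along the path? The blind forecast that the transition state would be late holds: the transition state is late.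

Do the charges move with the bond? The terminal carbon goes from -0.39 e on C3 at the reactant end of the path to -0.09 e on C3 at the transition state. Nitrogen goes from -0.15 e on N6 at the reactant end of the path to -0.04 e on N6 at the transition state.

What remains is the height, and an energy needs its terms stated: what follows is electronic energy at M06-2X/def2-TZVP on geometries from B3LYP-D3(BJ)/def2-SVP in the gas phase wherever nothing else is named, with each barrier counted from the minimum at the reactant end of the path. How far apart do the two ends lie? The ring closure comes with a reaction energy of 63.2 kcal/mol in electronic energy between the minima at the two ends of the path at M06-2X/def2-TZVP//B3LYP-D3(BJ)/def2-SVP in the gas phase. How high is the climb to the saddle point? The calculation finds a barrier of 82.9 kcal/mol in electronic energy above the minimum at the reactant end of the path at M06-2X/def2-TZVP//B3LYP-D3(BJ)/def2-SVP in the gas phase. As to that height, the blind forecast of 55.0 kcal/mol for the barrier in electronic energy above the minimum at the reactant end of the path at M06-2X/def2-TZVP//B3LYP-D3(BJ)/def2-SVP in the gas phase was 27.9 kcal/mol too low.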